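`COC[N:4]=[N+:5]=[N-:3].C1COC([C:1]#[CH:9])O1`

Five atoms form the ring in which the bonds change at the transition state: N4, N5 and N3 of the azide, and C1 and C9 of the alkyne. The reaction as drawn is `COC[N:4]=[N+:5]=[N-:3].C1COC([C:1]#[CH:9])O1>>COC[n:4]1[n:5][n:3][c:1](C2OCCO2)[cH:9]1`. The step drawn here, read from left to right, is a 1,3-dipolar cycloaddition of an azide to an alkyne. In the azide, N4 carries the methoxymethyl group, N5 stands in the middle of the chain of nitrogen atoms with a formal positive charge, and N3 is the terminal atom with a formal negative charge. In the alkyne, C9 carries the hydrogen atom and C1 carries the dioxolane ring. Two bonds form, N4-C9 and N3-C1, and each of them joins an end of the azide to an end of the alkyne. The drawn product therefore has the dioxolane ring on C1, the atom bonded to N3, and the hydrogen atom on C9, the atom bonded to N4. The new ring of the product holds three nitrogen atoms and two carbon atoms. C9-C1, drawn as a triple bond in the alkyne, stands in that ring as well, and so do N4-N5 and N5-N3.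

Here the level is B3LYP-D3(BJ)/def2-SVP in the gas phase, energies are told in electronic energy and a barrier is measured from the complex of the two partners, save where something else is named. Bond orders are Wiberg bond orders in the IAO basis. The pairs of atoms to look at are N4 with C9 and N3 with C1. 1% of the way along the stretch of the path in which the bonds change, the electronic energy at B3LYP-D3(BJ)/def2-SVP in the gas phase lies 12.3 kcal/mol above the complex of the two partners; N4-C9 measures 2.47 Å (bond order 0.07), N3-C1 measures 2.54 Å (0.06).

Where does the transition state lie? The transition state lies at 31% of the stretch of the path in which the bonds change. How high is it? The calculation finds a barrier that comes to 18.6 kcal/mol in electronic energy above the complex of the two partners at B3LYP-D3(BJ)/def2-SVP in the gas phase. Beside it stands a barrier that comes to 22.1 kcal/mol in electronic energy above the complex of the two partners at ωB97M-V/def2-TZVP//B3LYP-D3(BJ)/def2-SVP in the gas phase. Which of the two new bonds has come further at the transition state? At the transition state, N4-C9 and N3-C1 are about equally far along. Do the two bonds change together or one after the other? Along the path N4-C9 and N3-C1 change together. N4-C9 reaches half of its change at 55% of the stretch of the path in which the bonds change, and N3-C1 reaches half of its change at 56% of that stretch. Along the path the bonds change in one stage.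

The same two pairs, N4 with C9 and N3 with C1, are the ones to read again. 51% of the way along the stretch of the path in which the bonds change, the electronic energy at B3LYP-D3(BJ)/def2-SVP in the gas phase lies 12.0 kcal/mol above the complex of the two partners; N4-C9 measures 1.97 Å (bond order 0.56), N3-C1 measures 1.94 Å (0.59). At 51% of that stretch the path is not yet at its end: the energy there lies 81.5 kcal/mol above the minimum at the product end of the path. The step as a whole comes with a reaction energy that comes to -69.5 kcal/mol in electronic energy between the minima at the two ends of the path at B3LYP-D3(BJ)/def2-SVP in the gas phase.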